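`N#Cc1cccc(-c2ccc[n:7][c:3]2[N:4]=[N+:6]=[N-:1])c1`

Start with what is drawn: C3 carries an azide group, and its ring neighbour is the pyridine nitrogen N7, in `N#Cc1cccc(-c2ccc[n:7][c:3]2[N:4]=[N+:6]=[N-:1])c1>>N#Cc1cccc(-c2ccc[n:7]3[c:3]2[n:4][n:6][n:1]3)c1`. As drawn, from left to right, this step is an azide-tetrazole ring closure. What is the molecule on the left? It is a pyridine with two substituents on adjacent ring carbons: the azide group on C3, and on the next carbon a phenyl ring that bears a cyano group in the meta position. Read the azide chain from the ring outward, and you meet N4, bonded to C3, then N6 in the middle with a formal positive charge, then N1 at the end with a formal negative charge. N7 has two bonds, both within the ring, one of them to C3, and it carries no substituent. What is the molecule on the right? It is a neutral fused bicycle: the six-membered pyridine ring now shares C3 and N7 with a five-membered tetrazole ring, whose members are N7, C3, N4, N6 and N1. Which bond is new? N7-N1 forms, joining the ring nitrogen to the end atom of the azide chain, and that closes the five-membered ring. N7 now has three bonds, and N1 has two. Which bond is gone? None is lost in the drawing. What about the formal charges on N6 and N1? The product is drawn without them. And the link between the ring and the chain? C3-N4, a single bond on the left, gains double-bond character on the right.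

Electronic energies in the gas phase are used throughout; by reaction energy is meant the difference between the reactant and the product, each at its lowest located minimum; only the level of the energy changes: the geometries are those of B3LYP-D3(BJ)/def2-SVP. This step's reaction energy is -3.6 kcal/mol at M06-2X/def2-TZVP and -5.7 kcal/mol at ωB97M-V/def2-TZVP, a shift of -2.1 kcal/mol. For this class (401 counted steps), the same change of level shifts the reaction energy by -2.4 kcal/mol in the median, by -2.9 kcal/mol to -2.2 kcal/mol in eight of ten; this step, one of those counted, lies over that span. On a further step of the class, take 2.4 kcal/mol off its reaction energy at M06-2X/def2-TZVP to estimate the one at ωB97M-V/def2-TZVP, give or take 0.5 kcal/mol (how far the span above reaches from its median); the margin is on the shift between the two levels alone, not on how accurate either level is. This step by the rule: -3.6 kcal/mol less 2.4 kcal/mol comes to -6.0 kcal/mol; the calculation at ωB97M-V/def2-TZVP has -5.7 kcal/mol; the difference, 0.3 kcal/mol, is inside the margin; since the margin is the span's longer side, a step beyond the end nearer the median can still lie inside it.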